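The forecaster saw the drawn structures and the bonds that change, and it knew the level and the medium; it saw no number from the calculation. Here is the step as drawn: `O=[N+]([O-])c1c(-c2ccc(F)cc2)csc1[S@@:4]([CH2:9][CH:1]=[CH2:7])=[O:8]>>[CH2:9]=[CH:1][CH2:7][O:8][S:4]c1c(c(-c2ccc(F)cc2)cs1)[N+](=O)[O-]`. The drawing shows a [2,3]-sigmatropic shift of an allyl sulfoxide.

Reading the drawing first. In the reactant, S4 carries O8, a carbon of the thiophene ring and the allyl chain through C9, and C1 and C7 make up the terminal double bond. The ring carbon next to the one holding S4 bears the nitro group, and the following ring carbon bears the fluorophenyl group. In the product, O8 bridges S4 and C7, and C9 is a terminal methylene doubly bonded to C1. So C7-O8 forms and C9-S4 breaks. C1-C9 rises to a double bond, while C7-C1 and S4-O8 each drop to a single bond.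

Now the forecast. The forecaster reasoned that bond making and bond breaking would be well synchronized. It expected no charge separation beyond what the sulfoxide would carry, and it thought this should keep the barrier down. The forecaster judged the substituted thienyl ring to be strongly electron-withdrawing. The forecaster reasoned that electron density should flow toward sulfur as the carbon-sulfur bond broke. It expected the ring to stabilize the developing divalent sulfur and to lower the barrier somewhat against a simple aryl allyl sulfoxide. The forecaster thought that a twist of the nitro group against the sulfinyl group might destabilize the reactant a little. For the geometry, the forecaster assumed that the breaking C9-S4 would be stretched by an amount typical of this family. It expected a reasonably balanced transition state, with the forming C7-O8 long.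

On to the calculation. Both geometries and energies are those of a neural network potential, OrbMol v2. Note for later: barriers count from the path's first minimum, in gas-phase electronic energy. The step comes out with a barrier of 22.3 kcal/mol. The blind forecast of 19.0 kcal/mol for the barrier lies 3.3 kcal/mol under the calculated value. Next comes a -3.7 kcal/mol reaction energy between the minima at either end. One starting conformer stands behind the barrier.

Now the geometry and the bonds. The Wiberg bond orders were taken from GFN2-xTB. Around sulfur and the allyl chain, the saddle point carries a bond order of 1.58 for S4-O8 at the transition state, beside a bond order of 1.49 for C1-C9 and a bond order of 1.45 for C7-C1.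

The breaking bond comes next, with C9-S4 at 1.83 Å at the path's reactant end. Opposite that stands a bond order of 0.35 for C9-S4 in the transition state, with C9-S4 at 2.39 Å in the transition structure. The forecast of 2.40 Å for C9-S4 is 0.01 Å longer than the calculated value.

Then the forming bond, with C7-O8 of length 1.45 Å at the product end of the path. Opposite that stands a bond order of 0.33 for C7-O8 at the saddle point, with C7-O8 measuring 2.01 Å at the transition state. The guess of 2.10 Å for C7-O8 is 0.09 Å longer than the calculated value. The potential imitates ωB97M-V/def2-TZVPD. The energy of the saddle point was lowered by three tenths of a kcal/mol, to agree with DFT on steps of this kind. The gas-phase reaction energy does not settle the direction: in solution an allylic sulfoxide is usually more stable than its sulfenate, though less so with an electron-poor ring on sulfur.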